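`Fc1ccc([C:6]#[N+:9][CH2-:5])cc1.C1CC1[N:3]=[CH2:7]`

Two bonds have to be made here, C6-C7 and C5-N3, and we read them off the reaction on the board: `Fc1ccc([C:6]#[N+:9][CH2-:5])cc1.C1CC1[N:3]=[CH2:7]>>Fc1ccc([C:6]2=[N:9][CH2:5][N:3](C3CC3)[CH2:7]2)cc1`. In the same step, C7-N3 drops to a single bond and C6-N9 drops from a triple to a double bond. As drawn, from left to right, this step is a 1,3-dipolar cycloaddition of a nitrile ylide to an imine. Partner A is `[CH2-:5][N+:9]#[C:6]c1ccc(F)cc1`, which bears C5, C6 and N9, and partner B is `[CH2:7]=[N:3]C1CC1`, which bears N3 and C7.

Let us walk round the reacting atoms. In partner A, C5 bears the formal negative charge and N9 the formal positive one, with N9 standing between C5 and C6. C5 is a methylene end, and C6 carries a benzene ring with fluorine at the para position. In partner B, N3 and C7 are joined by a double bond as drawn; N3 carries the cyclopropyl ring and C7 is a second methylene end. The drawn product holds a new ring of five atoms beside the two rings we started with.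

We put our questions on the board. How long are the new bonds at the saddle point, how much of their change have they made there, and does one wait for the other? Which partner gives up electrons? What does it cost to bend each partner into shape?

We start with distances. The optimised structure has 2.29 Å for C6-C7 and 2.39 Å for C5-N3 at the transition state. Against these we set C6-C7 at 1.52 Å at the product end of the path and C5-N3 at 1.46 Å.

The charges are IAO charges and the bond orders are of Wiberg's kind, in the IAO basis, at B3LYP-D3(BJ)/def2-SVP. Now we take the new bonds as shares of their whole change. C6-C7 has covered 30% of the way to its product bond order at the transition state, and C5-N3 has covered 22% of the way to its product bond order. What about C7-N3 and C5-N9 at this point? The calculation finds a bond order of 1.67 for C7-N3 and a bond order of 1.52 for C5-N9. Where between the two ends of the path does that put the saddle point? The saddle point is early. Do the two new bonds grow in one sweep or one at a time? Along the path C6-C7 and C5-N3 change together, and the path has a single stage.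

Now the electrons. Which partner gives them up? Partner A has given up 0.15 e of charge at the transition state, and partner B has taken up 0.15 e of charge at the transition state.

Next comes the height of the climb. What follows is free energy (harmonic, 1 atm) at ωB97M-V/def2-TZVP on geometries from B3LYP-D3(BJ)/def2-SVP in the gas phase, with each barrier counted from the complex of the two partners, wherever nothing else is named. The calculation gives a barrier that comes to 11.6 kcal/mol above the complex of the two partners, in free energy (harmonic, 1 atm) at ωB97M-V/def2-TZVP//B3LYP-D3(BJ)/def2-SVP in the gas phase.

What does the bending cost, then? The electronic distortion energy of partner A at B3LYP-D3(BJ)/def2-SVP in the gas phase, 11.7 kcal/mol, is larger than that of partner B, 7.0 kcal/mol. And the balance of bending and attraction? The 11.7 kcal/mol of electronic energy to distort partner A, the 7.0 kcal/mol of electronic energy to distort partner B and the electronic interaction energy of -14.0 kcal/mol between them add up to the barrier of 4.7 kcal/mol in electronic energy above the separated molecules at B3LYP-D3(BJ)/def2-SVP in the gas phase.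

Where does the step end? The path closes at a reaction energy of -56.1 kcal/mol between the minima at the two ends of the path, in free energy (harmonic, 1 atm) at ωB97M-V/def2-TZVP//B3LYP-D3(BJ)/def2-SVP in the gas phase.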